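Exam question: what happens to the bonds in the step `O[CH2:4]O.OC[CH:3]=[O:1]>>OC[CH:3]([OH:1])[CH:4](O)O`, and how high is its barrier? The ring of atoms in which the bonds change is, at the saddle point, a ring of four: C4, H4, O1 and C3. The steps classed with this one are steps that start from two molecules, taken from a public data set and computed anew; they share one pattern of bonds with it: a carbon-carbon bond forms, a hydrogen-oxygen bond forms, a carbon-hydrogen bond breaks and a carbon-oxygen double bond becomes a single bond. For the class it counts which bonds change and which of them share an atom, nothing else in the molecules; no member has more than 10 non-hydrogen atoms. One reactant, `O[CH2:4]O`, is a single carbon, C4, that bears two hydroxyl groups and two hydrogens, and H4 is one of those hydrogens. The other reactant, `[O:1]=[CH:3]CO`, is an aldehyde: its carbon C3 bears one hydrogen and a hydroxymethyl group and is joined to O1 by a double bond. The C4-C3 bond forms between these two carbons. The C4-H4 bond breaks, and the H4-O1 bond forms on the aldehyde oxygen. C3-O1 drops to a single bond. In the product, `OC[CH:3]([OH:1])[CH:4](O)O`, the new bonds are C4-C3 and H4-O1: C3 now bears one hydrogen, the hydroxymethyl group, the hydroxyl group of O1 and C4, while C4 bears two hydroxyl groups, one hydrogen and C3. In this class two molecules meet at the saddle point; level, geometries and harmonic frequencies: B3LYP-D3(BJ)/def2-SVP, gas phase; both barriers count from the separated molecules. The zero-point energy is the vibrational energy left at absolute zero; the saddle point's share less the starting point's is added to the electronic barrier. For this step the calculation gives 69.9 kcal/mol in electronic energy and 68.8 kcal/mol with zero-point energy: its correction is -1.1 kcal/mol. 86 steps counted for the class: a median correction of -2.0 kcal/mol, four in five between -2.9 kcal/mol and -1.0 kcal/mol; this step's correction lies inside that range. To estimate a further step of this class, take 2.0 kcal/mol off its electronic barrier and expect to be within 1.0 kcal/mol, as for at least four in five counted steps. Here: 67.9 kcal/mol with the median correction, 68.8 kcal/mol by the calculation: 0.9 kcal/mol apart, inside the margin.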